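I start by writing both down: `C=[C:12](O)[N:11](C)N[CH:7]=[O:2]>>C=[C:12](O)[O:2][CH:7]1N[N:11]1C` is the first reaction, and `O=[C:4]1CN2C[CH:1]1[CH2:5]2>>O=[CH:4]CN1C[CH:1]=[CH:5]1` is the second reaction. I take them one at a time. I commit to each bond list before I look at any result.

The first reaction comes up now. What goes in is an open chain. I read it from the left. A methylene end is double-bonded to C12. C12 also holds a hydroxyl group and N11. N11 carries a methyl group and is tied to a second nitrogen. That second nitrogen holds a hydrogen and the formyl group, whose carbon is C7 and whose oxygen is O2. The start has no ring anywhere.

Now the other side of the arrow. C12 trades its nitrogen for an oxygen. N11-C12 breaks. C12-O2 forms. N11-C7 forms. C7-O2 drops to a single bond. That is two bonds formed and one broken. The atoms N11, C12, O2 and C7 make up the ring of four atoms at the transition state.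

What stands at the end? C7 sits in a three-membered ring with N11 and the other nitrogen. O2 links that ring to C12. C12 keeps its hydroxyl group and its double bond to the methylene end. N11 keeps its methyl group. The formyl group is gone, and a three-membered ring stands where the open chain stood. I commit to that bond list and hand the first reaction to the calculation.

All barriers here stand at ωB97M-V/def2-TZVP on geometries from B3LYP-D3(BJ)/def2-SVP in the gas phase; each barrier is counted from the minimum at the reactant end of the path. Zero-point and thermal terms come from a frequency calculation at B3LYP-D3(BJ)/def2-SVP, at 298.15 K. For the first reaction, in kcal/mol: 87.0 in electronic energy, 84.5 with zero-point energy, 84.2 as an enthalpy, 85.4 as a free energy (harmonic, 1 atm), 85.0 as a free energy (low modes after Grimme, 1 M).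

The second reaction starts from a bicyclic ketone. Two bridgeheads stand out: the ring nitrogen and C1. Three links join them. One link is a plain methylene. Another link is C5, also a methylene, and H5 is one of its hydrogens. The third link runs from C1 through the carbonyl carbon C4 and a methylene to the nitrogen. So C1, C5, the nitrogen and the plain methylene make a four-membered ring, and the carbonyl link ties the nitrogen to C1 across it.

Now the changes. C4-C1 breaks. C5-H5 breaks. C4-H5 forms. C1-C5 rises to a double bond. The atoms C4, H5, C5 and C1 make up the ring of four atoms at the transition state. H5 travels from C5 to C4.

At the end the ketone has become an aldehyde. C4 bears the former H5 and hangs on a methylene from the ring nitrogen. The cage has opened to one four-membered ring, and that ring now holds a double bond between C1 and C5. That bond list stands, and the calculation takes over for the second reaction.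

The barrier of the second reaction, kind by kind, in kcal/mol: 90.8 (electronic energy), 86.3 (with zero-point energy), 86.5 (enthalpy), 86.0 (free energy, harmonic, 1 atm), 86.0 (free energy, low modes after Grimme, 1 M). From 1 atm to 1 M neither free-energy barrier moves: in each reaction one species becomes one saddle point. Apart from the standard state, the last step moves the first reaction's barrier by about -0.3 and the second's by about 0.0 kcal/mol: the low modes' treatment after Grimme.

Both drawings begin with a carbonyl group. In the first reaction its carbon-oxygen bond takes part in the change. In the second reaction the carbonyl oxygen stays out of it. Both reactions pass through a ring of four atoms at the transition state. The first reaction builds a ring out of a chain, and the second reaction opens a cage down to one ring. The first reaction carries two nitrogens and two oxygens, the second reaction one of each. The hydrogens of the first reaction sit on the methyl group, the methylene end, the hydroxyl group, the formyl carbon and the nitrogen next to the formyl group. Those of the second reaction all sit on carbon. The drawings differ in much else besides.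

Side by side, in the second reaction a hydrogen is among the atoms whose bonds form or break, in the first reaction none is; both start from one molecule and end as one; the two are paired because their electronic barriers lie within 5.0 kcal/mol, their heavy atoms within three, they share no molecule and are not of one class.

The second reaction's barrier is the higher by 3.8 kcal/mol in electronic energy; in free energy (low modes after Grimme, 1 M) no more than 1.0 kcal/mol lies between the two. Zero-point energy gives +2.0, the step to enthalpy -0.5, the step to free energy +1.7 and the last step -0.4 kcal/mol to the first reaction's barrier less the second's: in sum +2.8 kcal/mol, from -3.8 kcal/mol in electronic energy to -1.0 kcal/mol in free energy (low modes after Grimme, 1 M); a plus raises the first reaction's barrier against the second's. Of the four steps zero-point energy moves the gap most; in 74 of every 100 pairs of this kind (a hydrogen at the changing bonds in one reaction alone; both from one molecule to one) chosen as this one is, computed alike, in which one step leads at all, the same step leads. Zero-point energy shifts the second reaction's barrier by -4.5 and the first reaction's by -2.5 kcal/mol; the lower of the two steps is the second reaction's.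

C5-H5 sits on the methylene carbon C5 of the second reaction's reactant, the carbon that links C1 to the ring nitrogen.

Before anything changes the first reaction has eight bonds to hydrogen as drawn, the second seven. Above 2,500 cm-1 the first reaction has eight modes in the reactant and eight at the saddle point, the second seven and six; in both the first count equals the number of bonds to hydrogen atoms; in the second reaction one bond to hydrogen breaks, C5-H5, and one such mode is missing at the saddle point; in the first reaction none breaks and none is missing. Of the two zero-point steps the modes above 2,500 cm-1 give -0.1 in the first reaction and -4.4 kcal/mol in the second, the lower in the second reaction; all other modes together give -2.4 in the first and -0.1 kcal/mol in the second. The zero-point step is the lower where a hydrogen is among the atoms whose bonds form or break, as in 79 of 100 pairs of this kind; here every pair of the kind is counted, whichever step leads, and only the two zero-point steps are compared. Stretches of bonds to hydrogen make up the modes above 2,500 cm-1; the second reaction's saddle point has one such stretch fewer than the reactant, that of the bond to hydrogen that breaks, and that stretch's zero-point energy comes off the barrier; the modes above 2,500 cm-1 put 4.3 kcal/mol between the two zero-point steps, and all other modes together close 2.3 kcal/mol of that gap again.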